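Which bonds change when this four-membered ring opens, `C[Si](C)(C)C[C@H:7]1[C:4](=O)[CH:2]=[C:1]1C(F)(F)F>>C[Si](C)(C)C/[CH:7]=[C:1](\C(F)(F)F)[CH:2]=[C:4]=O`, and how high is the barrier of that step?

Start with the bonds. C4-C7 breaks, and it is the one bond that breaks. No bond forms between atoms that were unconnected. The other three bonds change order: C4-C2 rises to a double bond, C1-C7 rises to a double bond, and C2-C1 drops to a single bond.

Now take the reactant atom by atom. The ring as drawn holds four carbons: C1, C2, C4 and C7. C4 is the carbonyl carbon, bonded to C2 and C7. C2 carries one hydrogen and is double-bonded to C1. C1 bears the trifluoromethyl group and closes the ring to C7. C7 is the stereocentre: it bears one hydrogen and a methylene that leads on to the trimethylsilyl group.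

Once C4-C7 breaks, the four carbons form an open chain running C7, C1, C2, C4. Walk along that chain in the product as drawn. C7 is now a doubly bonded carbon, with its hydrogen and its methylene, and the stereocentre is gone. C1 keeps the trifluoromethyl group, and as drawn that group and the methylene on C7 stand cis across the new double bond. C2 keeps its hydrogen. C4 now carries two double bonds, one to C2 and one to oxygen, and that cumulated unit is a ketene.

Count the electron pairs among the four carbons: the pair of the broken bond and one pair of the ring double bond shift, and their number stays as it was. Reactant and product are isomers, with no formal charge on either side. Silicon and the fluorines keep all their bonds.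

One saddle point joins the two structures, and its height is the next question.

Each number in a solvent rests on single points at the gas-phase geometries, in electronic energy at B3LYP-D3(BJ)/def2-SVP, and is set against the gas phase; the barrier is counted from the minimum at the reactant end of the path; up to 0.5 kcal/mol counts as about the same.

For this ring opening the calculation finds a barrier of 21.6 kcal/mol in the gas phase.

Acetonitrile raises the barrier by 1.0 kcal/mol in the conductor-like model and raises it by 1.5 kcal/mol in SMD.

Toluene raises the barrier by 0.6 kcal/mol in the conductor-like model and raises it by 1.0 kcal/mol in SMD.

Between the two solvents in the conductor-like model the barrier differs by 0.4 kcal/mol, which counts as about the same.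

The charges are IAO charges.

The labelled atoms are the carbons C1, C2, C4 and C7 of the reactant as drawn, and the bonds that change at them are C4-C7, C4-C2, C1-C7 and C2-C1.

At the transition state the labelled atoms bear about as much charge, signs aside, as at the reactant end of the path.

Of every 100 steps computed alike whose labelled atoms bear about as much charge, signs aside, at the transition state, acetonitrile in the conductor-like model lowers the barrier in 46, leaves it about the same in 36 and raises it in 18: this step is one of the 18 with the higher barrier; in SMD acetonitrile raises this step's barrier.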